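Question: for the loss of dihydrogen from methylhydrazine, `[NH2:3][NH:4][CH3:9]>>[H]/[N:3]=[NH+:4]\[CH2-:9].[H][H]`, where along the path does the transition state lie, how high is it, and in what order do the three bonds to hydrogen change?

Answer. The reacting atoms close a ring of five: H9, C9, N4, N3 and H3. In the reactant `[NH2:3][NH:4][CH3:9]` four edges of that ring are already bonds. H9 hangs on the methyl carbon C9, C9 is bonded to N4, N4 is bonded to N3, and N3 carries H3. The fifth edge, between H3 and H9, is open. The products are `[H]/[N:3]=[NH+:4]\[CH2-:9]` and `[H][H]`. Reading the two sides against each other gives the list of changes. C9-H9 breaks. N3-H3 breaks. H3-H9 forms, and the two hydrogens leave as a molecule of their own. What remains is a chain of three heavy atoms, drawn with a negative formal charge on C9, a positive one on N4, and a double bond from N4 to N3.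

Three things are open. Do the two breaking bonds and the forming one change one by one or as a group? Where in the course of these changes does the energy reach its top? How high is that top?

Two conventions are needed for the answer. For the bonds, bond orders are Wiberg bond orders in the IAO basis. For the energies, the level is B3LYP-D3(BJ)/def2-SVP in the gas phase and the energies are given in electronic energy, unless something else is named; a barrier is counted from the minimum at the reactant end of the path.

The sequence comes first in the answer. The calculation finds that along the path C9-H9 and H3-H9 change together. For the second breaking bond it finds that along the path C9-H9 and N3-H3 change together.

Next comes the place of the transition state. The calculation finds that the transition state comes at 42% of the stretch of the path in which the bonds change. The things to look at there are the gap between the two hydrogens and the distance of each hydrogen from the heavy atom that held it. According to the calculation, 42% into the stretch of the path in which the bonds change, the electronic energy at B3LYP-D3(BJ)/def2-SVP in the gas phase stands at 61.0 kcal/mol above the minimum at the reactant end of the path; H3-H9 is 0.95 Å long (bond order 0.57), C9-H9 is 1.67 Å long (0.36), N3-H3 is 1.56 Å long (0.37).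

How high, then, is the step? The calculation gives a barrier of 61.0 kcal/mol in electronic energy above the minimum at the reactant end of the path at B3LYP-D3(BJ)/def2-SVP in the gas phase. A single-point energy on the same geometries gives a barrier of 68.3 kcal/mol in electronic energy above the minimum at the reactant end of the path at ωB97M-V/def2-TZVP//B3LYP-D3(BJ)/def2-SVP in the gas phase.

What is left is the product end of the stretch. How do the two hydrogens stand to each other there, and how do they stand to the heavy atoms that held them? The quantities to read are again the three distances and bond orders, and the energy that goes with them. In the calculation, 96% into the stretch of the path in which the bonds change, the electronic energy at B3LYP-D3(BJ)/def2-SVP in the gas phase stands at 47.8 kcal/mol above the minimum at the reactant end of the path; H3-H9 is 0.81 Å long (bond order 0.91), C9-H9 is 2.21 Å long (0.07), N3-H3 is 2.08 Å long (0.07).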